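`O=[c:8]1[o:4][c:9](-c2ccccc2Cl)[n:2][s:5]1>>O=[C:8]=[O:4].Clc1ccccc1[C:9]#[N+:2][S-:5]`

`COC(=O)c1ccc(-[c:9]2[n:2][s:5][c:8](=O)[o:4]2)cc1>>COC(=O)c1ccc([C:9]#[N+:2][S-:5])cc1.O=[C:8]=[O:4]`

Read from left to right, both reactions drawn here are of one class: each is a loss of carbon dioxide from a 1,3,4-oxathiazol-2-one to a nitrile sulfide.

The single change between the two structures is the aryl group on C9: the 2-chlorophenyl member carries a 2-chlorophenyl group there, and the 4-(methoxycarbonyl)phenyl member carries a 4-(methoxycarbonyl)phenyl group. Everything else in the two reactants is drawn alike. Each reactant is a five-membered ring made of C8, O4, C9, N2 and S5. Going around it: C8 is a carbonyl carbon with an exocyclic oxygen, bonded to O4 and to S5; O4 links to C9; C9 links to N2; N2 links to S5, which closes the ring.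

Note for later: in both members, C9-O4 and S5-C8 break, and no new bond between two separate atoms forms. The ring is cut in two places. C8-O4 rises to a double bond, and C9-N2 rises to a triple bond.

The varied group sits directly on C9, an atom that loses a bond. In the 2-chlorophenyl member, the chlorine stands on the aryl carbon next to the one bonded to C9. In the 4-(methoxycarbonyl)phenyl member, the ester group stands para to that carbon.

The products are carbon dioxide, built from C8, O4 and the exocyclic oxygen, and the nitrile sulfide, an aryl group on the chain C9, N2, S5, with a formal positive charge on N2 and a formal negative charge on S5.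

The two barriers have the same kind of zero: the reactant at its lowest located minimum; the energies at both levels rest on the geometries optimised at B3LYP-D3(BJ)/def2-SVP; which barrier is the lower is said only for gaps over 1.0 kcal/mol; electronic energy and the gas phase apply to every barrier here.

At M06-2X/def2-TZVP the calculation gives 37.4 kcal/mol for the 2-chlorophenyl member and 41.0 kcal/mol for the 4-(methoxycarbonyl)phenyl member; the 2-chlorophenyl member's is the lower by 3.6 kcal/mol.

At ωB97M-V/def2-TZVP the barrier is 38.3 kcal/mol for the 2-chlorophenyl member and 42.1 kcal/mol for the 4-(methoxycarbonyl)phenyl member: the 2-chlorophenyl member has the lower barrier, by 3.8 kcal/mol.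

The barriers move by +0.9 kcal/mol for the 2-chlorophenyl member and by +1.1 kcal/mol for the 4-(methoxycarbonyl)phenyl member between M06-2X/def2-TZVP and ωB97M-V/def2-TZVP; the gap, the 4-(methoxycarbonyl)phenyl member's barrier less the 2-chlorophenyl member's, goes from +3.6 kcal/mol to +3.8 kcal/mol: a move of 0.2 kcal/mol.

Over 189 counted pairs, made of 157 reactions of this class, the sizes of the moves have these medians: 1.1 kcal/mol for a barrier, 0.1 kcal/mol for a gap; for eight of ten gaps the move is 0.3 kcal/mol or less; among the 97 pairs with a called gap at M06-2X/def2-TZVP the order is the same at ωB97M-V/def2-TZVP for 96, the other way round for none and too close to call for 1; this pair is one of those counted.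

If a further pair of this class is in question, what the gap is at M06-2X/def2-TZVP serves as the estimate at ωB97M-V/def2-TZVP, and eight of ten stay within 0.3 kcal/mol of that; against a gap's 0.1 kcal/mol, a barrier's own median move is 1.1 kcal/mol: twice as much or more; these numbers are on the change of level alone, not on how true either level is.

The gap of this pair moves by 0.2 kcal/mol, which lies within the 0.3 kcal/mol that covers eight cases of ten; the 2-chlorophenyl member has the lower barrier at M06-2X/def2-TZVP and at ωB97M-V/def2-TZVP alike: the order holds.

How often such an estimate holds was counted on some computed cases of the class; for further cases it may hold less often.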